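Read off the structures as drawn, the fluoro member is `F[C:3]([CH:8]=[CH2:9])=[CH2:6].c1cc(C[CH:5]=[O:1])co1>>F[C:3]1=[CH:8][CH2:9][C@@H:5](Cc2ccoc2)[O:1][CH2:6]1`. Its diene `[CH2:9]=[CH:8][C:3](=[CH2:6])F` carries a fluorine on C3, and its aldehyde `[O:1]=[CH:5]Cc1ccoc1` carries a furylmethyl chain on the carbonyl carbon C5. The ethyl member is `CC[C:3]([CH:8]=[CH2:9])=[CH2:6].c1cc(C[CH:5]=[O:1])co1>>CC[C:3]1=[CH:8][CH2:9][C@@H:5](Cc2ccoc2)[O:1][CH2:6]1`, with the diene `[CH2:9]=[CH:8][C:3](=[CH2:6])CC` and the same aldehyde. Two bonds form in each, C9-C5 and C6-O1, and the product holds a six-membered ring that contains O1. In the same step C8-C3 rises to a double bond, while C9-C8, C3-C6 and C5-O1 each drop to a single bond. The one change in the structures stands on C3, an atom that gains no new bond. C3 is joined to C6, one of the atoms that does gain a bond, and to C8, which stands next to C9, the other diene atom that gains one.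

The forecaster reasoned that the diene would be the electron-rich partner and the carbonyl the electron-poor one. It expected the barrier to fall as the diene became richer in electrons and to rise as it became poorer. The forecaster pictured the diene fragment as an allyl cation spread over C6, C3 and C8 with a node at C3. An ethyl group on C3 would act as a mild donor and would raise the diene's occupied frontier orbital. A fluorine on C3 should find no coefficient for its lone pairs at that node, and only its inductive withdrawal would be felt. That withdrawal would lower the occupied frontier orbital and weaken the interaction with the carbonyl. The forecaster concluded that the ethyl diene would have the lower barrier by a margin that would reflect a clear inductive penalty.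

The level is ωB97M-V/def2-TZVP//B3LYP-D3(BJ)/def2-SVP in the gas phase, the energies are given in electronic energy and a barrier is counted from the separated molecules, unless something else is named. The blind forecast that the ethyl member would have the lower barrier holds: the barrier in electronic energy above the separated molecules at ωB97M-V/def2-TZVP//B3LYP-D3(BJ)/def2-SVP in the gas phase for the fluoro member, 28.7 kcal/mol, is higher than that for the ethyl member, 25.7 kcal/mol. The barrier in electronic energy above the separated molecules at ωB97M-V/def2-TZVP//B3LYP-D3(BJ)/def2-SVP in the gas phase of the fluoro member lies 3.0 kcal/mol above that of the ethyl member. As for the size of that margin, the blind forecast of 2.5 kcal/mol for the gap by which the ethyl member would lie below the other, both barriers taken in electronic energy above the separated molecules at ωB97M-V/def2-TZVP//B3LYP-D3(BJ)/def2-SVP in the gas phase, came out 0.5 kcal/mol too small, which counts as a hit.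

At the transition state of each member, on the exo path, the reacting atoms form a ring of six atoms. The group on C3 stands next to C6, the atom that takes up O1. The bonds to ask about are C6-O1 and then C9-C5, at the other end of the diene. Bond orders are Wiberg bond orders in the IAO basis, at B3LYP-D3(BJ)/def2-SVP. In the calculation, the two members are about the same in the C9-C5 distance, the C6-O1 distance, the mean share of their change in bond order that the two forming bonds have made and the synchronicity, all at the transition state. The transition state is central in both members.

The two members can also be set side by side where the step ends. There, the reaction energy in electronic energy between the separate, relaxed molecules of the two sides at ωB97M-V/def2-TZVP//B3LYP-D3(BJ)/def2-SVP in the gas phase for the ethyl member, -28.2 kcal/mol, is lower than that for the fluoro member, -26.3 kcal/mol. The comparison closes on a second pair of barriers, where the barrier in electronic energy above the separated molecules at B3LYP-D3(BJ)/def2-SVP in the gas phase for the ethyl member, 19.5 kcal/mol, is lower than that for the fluoro member, 23.1 kcal/mol.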